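In the nitrile sulfide `Fc1ccccc1[C:6]#[N+:9][S-:8]`, the reacting carbon C6 carries a fluorophenyl ring, with the fluorine on the ring position next to the point of attachment. Beside C6 stands N9, with the formal positive charge, and then S8, with the formal negative charge. The partner is the bromoalkyne `C[C:4]#[C:1]Br`, with a methyl group on C4 and a bromine atom on C1. The right-hand side is the single molecule `C[c:4]1[c:6](-c2ccccc2F)[n:9][s:8][c:1]1Br`, an isothiazole. As drawn, from left to right, this step is a 1,3-dipolar cycloaddition of a nitrile sulfide to an alkyne.

Two bonds form, and none is drawn as breaking. C6-C4 is a new bond between the carbon bearing the fluorophenyl ring and the carbon bearing the methyl group. S8-C1 is a new bond between the sulfur atom and the carbon bearing the bromine atom. A five-membered ring closes, made of C4, C6, N9, S8 and C1. C6-N9 and C4-C1 are triple bonds in the reactants, and in the product each is a bond of that ring. The formal charges on N9 and S8 are absent from the product, which is drawn neutral.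

Electronic energies in the gas phase are used throughout; only the level of the energy changes: the geometries are those of B3LYP-D3(BJ)/def2-SVP; reaction energies are differences between the separate, relaxed molecules of the two sides. From M06-2X/def2-TZVP to ωB97M-V/def2-TZVP this step's reaction energy goes from -80.9 kcal/mol to -88.7 kcal/mol, a shift of -7.8 kcal/mol. Within the class, over 396 counted steps, the shift has a median of -6.8 kcal/mol, eight of ten from -7.8 kcal/mol to -5.9 kcal/mol; this step is among those counted and lies at the lower end of that span. For a further step in this class, the class's rule gives its reaction energy at ωB97M-V/def2-TZVP as the one at M06-2X/def2-TZVP less 6.8 kcal/mol; the margin is 1.0 kcal/mol, as far as that span reaches from the median; what the margin covers is the shift's spread among the counted steps, not the error of either level. On this step: -80.9 kcal/mol less 6.8 kcal/mol gives -87.7 kcal/mol; at ωB97M-V/def2-TZVP the calculation gives -88.7 kcal/mol; 1.0 kcal/mol apart, inside the margin.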